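`CC[C@H:6]1[CH2:2][CH:4]=[N:1]1>>CC/[CH:6]=[N:1]/[CH:4]=[CH2:2]`

`Fc1ccc([C@@H:6]2[CH2:2][CH:4]=[N:1]2)cc1>>Fc1ccc(/[CH:6]=[N:1]/[CH:4]=[CH2:2])cc1`

Taken from left to right as drawn, the one reaction is a four-electron ring opening of a 1-azetine and so is the other.

The ethyl member and the 4-fluorophenyl member start from the same core, a four-membered ring of one nitrogen and three carbons. Around that ring, N1 carries a double bond to C4, C4 is singly bonded to C2, C2 to C6, and C6 back to N1. On the left-hand side of the ethyl member, an ethyl group stands on C6; on the left-hand side of the 4-fluorophenyl member, a 4-fluorophenyl group stands there. The right-hand side of each member is an open chain with its atoms in the sequence C6, N1, C4, C2, and the four-membered ring is gone. C2-C6 breaks. No bond appears between atoms that are unbonded on the left. C2-C4 rises to a double bond, N1-C6 rises to a double bond, and C4-N1 drops to a single bond. The one group changed from member to member is the one on C6. C6 is an atom whose bonds change, so the group sits directly on such an atom on each side: on the left on the ring carbon bonded to C2 and N1, on the right on the chain-end carbon double-bonded to N1.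

Neither kind of energy has structures of its own: structures and harmonic frequencies are those of B3LYP-D3(BJ)/def2-SVP; the four reaction energies are computed at B3LYP-D3(BJ)/def2-SVP for the gas phase; for both members the reaction energy is taken between the reactant and the product, each at its lowest located minimum, right-hand side less left-hand side; two reaction energies within 1.0 kcal/mol of each other are too close to call; otherwise the more negative one is named as the lower; the conditions behind a free energy are an ideal gas at 1 atm for each molecule, and 298.15 K.

The ethyl member's reaction energy in electronic energy amounts to -9.9 kcal/mol, the 4-fluorophenyl member's to -16.2 kcal/mol: the 4-fluorophenyl member is lower in reaction energy by 6.3 kcal/mol.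

In free energy the ethyl member shows a reaction energy of -12.1 kcal/mol, the 4-fluorophenyl member one of -17.0 kcal/mol; the 4-fluorophenyl member's reaction energy is the lower of the two, by 4.9 kcal/mol.

The difference, the 4-fluorophenyl member's reaction energy less the ethyl member's, is what a formal exchange would cost or give: the 4-fluorophenyl member's reaction forwards together with the ethyl member's backwards.

As the kind of energy changes, the ethyl member's reaction energy shifts by -2.2 kcal/mol, the 4-fluorophenyl member's by -0.8 kcal/mol; the difference reads -6.3 kcal/mol in electronic energy and -4.9 kcal/mol in free energy and so changes by 1.4 kcal/mol.

In this class, where 313 pairs of 264 reactions are counted, 0.4 kcal/mol is the median size of a difference's change, 1.5 kcal/mol that of a reaction energy's shift; in eight pairs out of ten the change is 1.0 kcal/mol or less; 232 pairs can be ranked in electronic energy, and in free energy the ranking is unchanged in 198, reversed in none and lost, as too close, in 34; that count includes this pair.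

On a further pair from this class, carry the difference in electronic energy over unchanged; eight times out of ten the difference in free energy lies within 1.0 kcal/mol of that; the ranking is kept in 198 of 232 ranked pairs; single reaction energies are shifted at least twice as much, 1.5 kcal/mol against 0.4 kcal/mol in the median; whether the harmonic treatment is right in itself, these counts do not say.

Carried over unchanged, this pair's difference would be off by 1.4 kcal/mol, outside the 1.0 kcal/mol allowed; the ranking is the same both times: the 4-fluorophenyl member lies lower in electronic energy and in free energy.

How often such an estimate holds was counted on some computed cases of the class; for further cases it may hold less often.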